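Take the bonds first: in `Fc1ccc[c:10]2c1[c:3]([C:1](=[O:4])[O-:8])[n:7][o:9]2>>[O:4]=[C:1]=[O:8].Fc1ccc[c:10]([O-:9])c1[C:3]#[N:7]` you have to break C1-C3 and N7-O9. What do you get out? C1 leaves with O4 and O8 as carbon dioxide. C1-O8 rises to a double bond, C3-N7 rises to a triple bond, the cyano group, and O9 stays on C10 as the new seat of the negative charge, which O8 holds in the reactant.

All five members share one frame: a five-membered ring holding one nitrogen and one oxygen next to each other, fused to a six-membered carbon ring. The carboxylate stands on C3. So what changes from member to member? One group on the carbon ring. Walk from C3 to the fusion carbon that is bonded to it, take one step further around the carbon ring, and you are at the atom that bears the group, two bonds from C3. You see fluorine there in `O=C([O-])c1noc2cccc(F)c12`; now compare `CC(=O)c1cccc2onc(C(=O)[O-])c12`, `COC(=O)c1cccc2onc(C(=O)[O-])c12`, `CC(C)(C)c1cccc2onc(C(=O)[O-])c12` and `O=C([O-])c1noc2cccc([N+](=O)[O-])c12`. Sort them by the atom that ties the group to the ring. The acetyl, methoxycarbonyl and tert-butyl members are attached through carbon, the acetyl and methoxycarbonyl members through a carbonyl carbon. The nitro member is attached through nitrogen, and the fluoro member through fluorine itself.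

That leaves you two questions. How high is the barrier for each member, and which other quantity changes along with it?

Start with the height. The level is ωB97M-V/def2-TZVP//B3LYP-D3(BJ)/ma-def2-SVP (with p functions on hydrogen) in a conductor-like polarizable continuum model of acetonitrile and the energies are given in electronic energy, unless something else is named; a barrier is counted from the reactant at its lowest located minimum; the geometries were optimised in that medium too. Put one pair side by side: the barrier in electronic energy above the reactant at its lowest located minimum at ωB97M-V/def2-TZVP//B3LYP-D3(BJ)/ma-def2-SVP (with p functions on hydrogen) in a conductor-like polarizable continuum model of acetonitrile for the fluoro member, 26.1 kcal/mol, is lower than that for the acetyl member, 29.1 kcal/mol. Now a second pair: the barrier in electronic energy above the reactant at its lowest located minimum at ωB97M-V/def2-TZVP//B3LYP-D3(BJ)/ma-def2-SVP (with p functions on hydrogen) in a conductor-like polarizable continuum model of acetonitrile for the tert-butyl member, 28.9 kcal/mol, is higher than that for the methoxycarbonyl member, 27.5 kcal/mol. For the nitro member, the calculation finds a barrier for the nitro member of 26.5 kcal/mol in electronic energy above the reactant at its lowest located minimum at ωB97M-V/def2-TZVP//B3LYP-D3(BJ)/ma-def2-SVP (with p functions on hydrogen) in a conductor-like polarizable continuum model of acetonitrile. Across all five you have a range of 3.0 kcal/mol between the lowest and the highest value of the barrier in electronic energy above the reactant at its lowest located minimum at ωB97M-V/def2-TZVP//B3LYP-D3(BJ)/ma-def2-SVP (with p functions on hydrogen) in a conductor-like polarizable continuum model of acetonitrile in the series.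

Now go to the far side of the reaction, where carbon dioxide and the cyano product stand apart. For the fluoro member you get a reaction energy of -26.2 kcal/mol in electronic energy between the separate, relaxed molecules of the two sides at ωB97M-V/def2-TZVP//B3LYP-D3(BJ)/ma-def2-SVP (with p functions on hydrogen) in a conductor-like polarizable continuum model of acetonitrile for the fluoro member. The nitro member comes with a reaction energy of -25.5 kcal/mol in electronic energy between the separate, relaxed molecules of the two sides at ωB97M-V/def2-TZVP//B3LYP-D3(BJ)/ma-def2-SVP (with p functions on hydrogen) in a conductor-like polarizable continuum model of acetonitrile for the nitro member. Turn to the members attached through carbon, and the tert-butyl member has a reaction energy of -23.4 kcal/mol in electronic energy between the separate, relaxed molecules of the two sides at ωB97M-V/def2-TZVP//B3LYP-D3(BJ)/ma-def2-SVP (with p functions on hydrogen) in a conductor-like polarizable continuum model of acetonitrile for the tert-butyl member. The methoxycarbonyl member shows a reaction energy of -22.4 kcal/mol in electronic energy between the separate, relaxed molecules of the two sides at ωB97M-V/def2-TZVP//B3LYP-D3(BJ)/ma-def2-SVP (with p functions on hydrogen) in a conductor-like polarizable continuum model of acetonitrile for the methoxycarbonyl member. The acetyl member has a reaction energy of -22.2 kcal/mol in electronic energy between the separate, relaxed molecules of the two sides at ωB97M-V/def2-TZVP//B3LYP-D3(BJ)/ma-def2-SVP (with p functions on hydrogen) in a conductor-like polarizable continuum model of acetonitrile for the acetyl member. Does the reaction energy go along with the barrier here?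

Among the five members, in every pair that differs in both, the lower barrier in electronic energy above the reactant at its lowest located minimum at ωB97M-V/def2-TZVP//B3LYP-D3(BJ)/ma-def2-SVP (with p functions on hydrogen) in a conductor-like polarizable continuum model of acetonitrile goes with the lower reaction energy between the separate, relaxed molecules of the two sides; in two further pairs the barrier differs though the reaction energy does not.

Now to the transition state, and to two terms you will need there: bond orders are Wiberg bond orders in the IAO basis and charges are IAO charges, at B3LYP-D3(BJ)/ma-def2-SVP (with p functions on hydrogen). How long is C1-C3 at that point? In rising order of the length of C1-C3 at the transition state: the fluoro member, 1.82 Å; the methoxycarbonyl member, 1.87 Å, and the nitro member, 1.87 Å, and the acetyl member, 1.89 Å, about the same; the tert-butyl member, 1.99 Å. Does this distance go along with the barrier?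

Among the five members, in every pair that differs in both, the lower barrier in electronic energy above the reactant at its lowest located minimum at ωB97M-V/def2-TZVP//B3LYP-D3(BJ)/ma-def2-SVP (with p functions on hydrogen) in a conductor-like polarizable continuum model of acetonitrile goes with the shorter C1-C3 distance at the transition state; in two further pairs the barrier differs though that distance does not.

Now take N7-O9, the other bond that breaks. In rising order of the length of N7-O9 at the transition state: the tert-butyl member, 1.93 Å; the nitro member, 2.00 Å; the acetyl member, 2.04 Å, and the methoxycarbonyl member, 2.04 Å, about the same; the fluoro member, 2.08 Å. And does this distance go along with the barrier?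

Among the five members, in five of the six pairs that differ in both, the lower barrier in electronic energy above the reactant at its lowest located minimum at ωB97M-V/def2-TZVP//B3LYP-D3(BJ)/ma-def2-SVP (with p functions on hydrogen) in a conductor-like polarizable continuum model of acetonitrile goes with the longer N7-O9 distance at the transition state, in the other one with the shorter; in one further pair the barrier differs though that distance does not.

Next, where does the transition state stand on the path? The transition state is central in all five members. Which of the two breaking bonds has come further in the fluoro member? At the transition state of the fluoro member, C1-C3 is less advanced than N7-O9.

One atom remains for you to check. C3 stays on the ring as C1 departs. What charge does it carry at the transition state in each member? In rising order of the charge on C3 at the transition state: the tert-butyl member, 0.01 e; the acetyl member, 0.05 e, and the nitro member, 0.05 e, and the methoxycarbonyl member, 0.06 e, and the fluoro member, 0.07 e, about the same.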